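In this step, which moves sooner, the bond that breaks or the bond that forms? Here is the reaction as drawn: `Cc1ccc(/[CH:7]=[CH:5]\[CH2:4][SiH3:2])cc1>>Cc1ccc([C@H:7]([CH:5]=[CH2:4])[SiH3:2])cc1`. The step drawn here, read from left to right, is a 1,3-silyl shift of an allylsilane.

On the left, C7 carries a benzene ring with a methyl group para to it and is doubly bonded to C5. C5 is singly bonded to the methylene carbon C4, and C4 carries the silyl group, whose silicon is Si2. On the right, Si2 is bonded to C7, and C4 is the terminal carbon of a double bond. So Si2-C7 forms and Si2-C4 breaks. C4-C5 rises to a double bond, and C5-C7 drops to a single bond. The ring and its methyl group stay as drawn.

What has to be known? Is there an intermediate between the two carbons, or one passage? The path has a single stage, and the saddle point has a single imaginary frequency of 323i cm-1.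

How far is silicon from each carbon at that saddle point? Si2-C7 at the transition state, 2.40 Å, and Si2-C4, 2.41 Å, are about the same. For scale, the calculation has Si2-C4 at 1.90 Å at the reactant end of the path and Si2-C7 at 1.91 Å at the product end of the path.

Does that mean the two bonds have come equally far? Distances alone leave this open, and a bond order is needed. Here, by bond order is meant the Wiberg bond order in the IAO basis, by charge the IAO charge, at B3LYP-D3(BJ)/def2-SVP. The optimised saddle point has an Si2-C7 bond order of 0.22 at the transition state and an Si2-C4 bond order of 0.21. Set against the two ends of the path, Si2-C7 has covered 22% of the way to its product bond order, while Si2-C4 has covered 77% of the way to its product bond order. As for the sequence, along the path Si2-C7 lags behind Si2-C4.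

And the carbon chain between them? The same structure has a C4-C5 bond order of 1.29 at the transition state and a C5-C7 bond order of 1.22.

Where does this leave the saddle point between reactant and product? On average the two forming and breaking bonds stand at 49% of their change in bond order, and the transition state is central.

What happens to the charge on the travelling silicon and on the receiving carbon? For silicon there is Si2 with a charge of 0.63 e at the reactant end of the path, then Si2 with a charge of 0.74 e at the transition state. For the receiving carbon there is C7 with a charge of -0.16 e at the reactant end of the path, then C7 with a charge of -0.26 e at the transition state.

What does the passage cost? Energies are given in electronic energy with zero-point energy at B3LYP-D3(BJ)/def2-TZVP//B3LYP-D3(BJ)/def2-SVP in the gas phase, unless something else is named, and a barrier is counted from the minimum at the reactant end of the path. The climb comes out as a barrier of 45.1 kcal/mol in electronic energy with zero-point energy above the minimum at the reactant end of the path at B3LYP-D3(BJ)/def2-TZVP//B3LYP-D3(BJ)/def2-SVP in the gas phase.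

And where does the step end? Last comes a reaction energy of 3.8 kcal/mol in electronic energy with zero-point energy between the minima at the two ends of the path at B3LYP-D3(BJ)/def2-TZVP//B3LYP-D3(BJ)/def2-SVP in the gas phase.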